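`c1ccc([CH:7]=[N+:3]=[N-:9])cc1.COC(OC)[C:8]#[CH:5]`

A phenyl ring sits directly on C7, and C7 carries one hydrogen besides. C7 is the carbon end of a chain of three atoms: it is bonded to N3, and N3 is bonded to N9. As drawn, N3 holds a formal positive charge and N9 a formal negative one. In the other molecule the triple bond runs between C8 and C5. C5 is the terminal carbon and bears a hydrogen. C8 bears a carbon that holds two methoxy groups and a hydrogen. So the phenyl ring stands on a reacting carbon of the diazo molecule, and the two methoxy groups stand one atom away from a reacting carbon of the alkyne.

The reaction as drawn is `c1ccc([CH:7]=[N+:3]=[N-:9])cc1.COC(OC)[C:8]#[CH:5]>>COC(OC)[C:8]1=[CH:5][C@H:7](c2ccccc2)[N:3]=[N:9]1`. 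

As drawn, from left to right, this step is a 1,3-dipolar cycloaddition of a diazo compound to an alkyne.

Reading across the arrow, C7-C5 forms and N9-C8 forms. These are the two new bonds, and each joins an atom of one molecule to an atom of the other. The drawn product holds a ring of five atoms, with the phenyl ring on C7 and the carbon with the two methoxy groups on C8. C7 there has four single bonds, and C7-N3 drops to a single bond. C5-C8 stands as a double bond in the product, and N3 and N9 are joined by a double bond. Neither N3 nor N9 carries a formal charge in the drawn product.

The structures end here; energies and bond orders come from the calculation. Unless something else is named, barriers are counted from the complex of the two partners and given in electronic energy, in the gas phase, at B3LYP-D3(BJ)/def2-SVP. The charges are IAO charges and the bond orders are of Wiberg's kind, in the IAO basis.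

How high is the barrier? The calculation finds a barrier that comes to 19.2 kcal/mol in electronic energy above the complex of the two partners at B3LYP-D3(BJ)/def2-SVP in the gas phase. Beside it stands a barrier that comes to 20.1 kcal/mol in electronic energy above the complex of the two partners at ωB97M-V/def2-TZVP//B3LYP-D3(BJ)/def2-SVP in the gas phase.

Where on the path does the transition state lie? The transition state is reached at 32% of the stretch of the path in which the bonds change.

How far have the two forming bonds changed by then? At the transition state the two forming bonds stand, on average, at 27% of their change in bond order; under 40% counts as early and over 60% as late, so it is early; the per cent of the stretch measures something else, the place on the way. Along the path the bonds change in one stage.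

At this place the atoms to look at are C7 with C5 and N9 with C8. Once 32% of the stretch of the path in which the bonds change lies behind, the electronic energy at B3LYP-D3(BJ)/def2-SVP in the gas phase has come to 19.2 kcal/mol above the complex of the two partners; C7-C5 measures 2.22 Å (bond order 0.31), N9-C8 measures 2.28 Å (0.26).

And where do C7 with C5 and N9 with C8 stand beyond the transition state? Once 76% of the stretch of the path in which the bonds change lies behind, the electronic energy at B3LYP-D3(BJ)/def2-SVP in the gas phase has come to 10.8 kcal/mol below the complex of the two partners; C7-C5 measures 1.69 Å (bond order 0.89), N9-C8 measures 1.84 Å (0.77). The path goes on beyond the point at 76% of that stretch: the energy there is still 30.9 kcal/mol above the minimum at the product end of the path. The step has a reaction energy of -41.7 kcal/mol in electronic energy between the minima at the two ends of the path at B3LYP-D3(BJ)/def2-SVP in the gas phase.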